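At the reactant end of the path two separate molecules stand side by side. One is `CCOC(=O)[C:5]#[N+:9][O-:1]`, in which C5 carries the ester group and is drawn with a triple bond to N9, and N9 in turn holds O1, which bears the formal negative charge. The other is `C[C:7](C)=[CH2:8]`, an alkene whose C7 carries two methyl groups and whose C8 is a plain methylene end.

What must happen to reach `CCOC(=O)[C:5]1=[N:9][O:1][CH2:8][C:7]1(C)C`? Two bonds form: C5-C7 is a new bond from the carbon next to the ester to the carbon with the two methyl groups, and O1-C8 is a new bond from the oxygen to the methylene end. In the drawn structures C5-N9 drops to a double bond and C7-C8 drops to a single bond. The product holds a five-membered ring made of C5, N9, O1, C8 and C7.

That leaves several questions open. Does the path run through one stage or through several? Where on it does the transition state lie? How high is the barrier? And where do the two new bonds stand at the middle and at the end of the change?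

The number of stages comes up at once, and in the calculation the path has a single stage. At the saddle point the reacting atoms form a ring of five atoms.

To speak of how much a bond has changed, a yardstick is needed: the bond orders are of Wiberg's kind, in the IAO basis. With that yardstick the place of the saddle point can be asked for, and the computed path shows that the transition state comes at 31% of the stretch of the path in which the bonds change. Judged by how far the bond changes have come, the transition state is early.

How high does the energy stand there? A convention comes ahead of any figure: unless something else is named, an energy here is an electronic energy at B3LYP-D3(BJ)/def2-SVP in the gas phase, and a barrier is counted from the complex of the two partners. The optimised saddle point amounts to a 17.6 kcal/mol barrier in electronic energy above the complex of the two partners at B3LYP-D3(BJ)/def2-SVP in the gas phase. A single-point energy on the same geometry yields a 20.8 kcal/mol barrier in electronic energy above the complex of the two partners at ωB97M-V/def2-TZVP//B3LYP-D3(BJ)/def2-SVP in the gas phase.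

Now the two new bonds, each taken by itself. For the carbon-carbon contact, C5-C7 reaches half of its change at 45% of the stretch of the path in which the bonds change. For the oxygen-carbon contact, O1-C8 reaches half of its change at 54% of that stretch.

The middle of the change is the place to look at both contacts at once, at their lengths and at their bond orders, and at the energy beside them. There, 50% into the stretch of the path in which the bonds change, the electronic energy at B3LYP-D3(BJ)/def2-SVP in the gas phase stands at 13.4 kcal/mol above the complex of the two partners; C5-C7 is 2.02 Å long (bond order 0.54), O1-C8 is 2.19 Å long (0.41).

What remains is the product end of the change, where the thing to look at is the same pair of contacts around the ring and the energy that goes with them. At that point, 100% into that stretch the energy stands at -28.7 kcal/mol; C5-C7 is 1.59 Å long (bond order 0.94), O1-C8 is 1.61 Å long (0.85).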